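Start with the drawing: `[N-:9]=[N+:7]=[O:8].CCC(=O)[C:4](C)=[CH2:1]>>CCC(=O)[C@:4]1(C)[O:8][N:7]=[N:9][CH2:1]1`. On the alkene, C4 carries a methyl group and the carbonyl of an ethyl ketone, while C1 is a bare methylene end. The other partner is a row of three atoms, N9, N7 and O8, with the formal plus charge on N7 and the formal minus charge on N9. Reading across the arrow, O8 ends up on the carbon with the methyl and ketone groups, and N9 ends up on the methylene end. Two bonds form, O8-C4 and N9-C1, while C4-C1 and O8-N7 each drop to a single bond. The product has a five-membered ring made of C4, O8, N7, N9 and C1.

As drawn, from left to right, this step is a 1,3-dipolar cycloaddition of nitrous oxide to an alkene.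

The saddle point and the minima on both sides were optimised at B3LYP-D3(BJ)/def2-SVP, and the other levels are single points on those structures. At the saddle point the reacting atoms form a ring of five atoms, and the structure is s-cis: the oxygen of the non-reacting carbonyl group on C4 lies on the same side of its bond to C4 as the double bond C4-C1.

For anyone planning this reaction, the open questions are practical. How high is the barrier? What is the reaction energy? How far do these numbers differ from level to level?

Energies are given in electronic energy at B3LYP-D3(BJ)/def2-SVP in the gas phase and a barrier is counted from the separated molecules, unless something else is named. The calculation gives a 22.4 kcal/mol barrier above the separated molecules, in electronic energy at B3LYP-D3(BJ)/def2-SVP in the gas phase. For the overall step, it has a reaction energy that comes to -6.7 kcal/mol between the separate, relaxed molecules of the two sides, in electronic energy at B3LYP-D3(BJ)/def2-SVP in the gas phase.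

The first single point gives a 31.4 kcal/mol barrier above the separated molecules, in electronic energy at M06-2X/def2-TZVP//B3LYP-D3(BJ)/def2-SVP in the gas phase. Its figure for the overall step is a reaction energy that comes to -9.1 kcal/mol between the separate, relaxed molecules of the two sides, in electronic energy at M06-2X/def2-TZVP//B3LYP-D3(BJ)/def2-SVP in the gas phase. Set beside the starting figure, with B3LYP-D3(BJ)/def2-SVP as the reference, M06-2X/def2-TZVP//B3LYP-D3(BJ)/def2-SVP gives a barrier, counted from the separated molecules, that is 9.0 kcal/mol higher, in electronic energy in the gas phase.

The second single point gives a 27.5 kcal/mol barrier above the separated molecules, in electronic energy at ωB97X-D/6-311+G(d,p)//B3LYP-D3(BJ)/def2-SVP in the gas phase. Its figure for the overall step is a reaction energy that comes to -10.2 kcal/mol between the separate, relaxed molecules of the two sides, in electronic energy at ωB97X-D/6-311+G(d,p)//B3LYP-D3(BJ)/def2-SVP in the gas phase. Set beside the starting figure, with B3LYP-D3(BJ)/def2-SVP as the reference, ωB97X-D/6-311+G(d,p)//B3LYP-D3(BJ)/def2-SVP gives a barrier, counted from the separated molecules, that is 5.1 kcal/mol higher, in electronic energy in the gas phase.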